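`CO[C:6](=[CH2:8])[N-:4][N+:5]#[C:3]c1ccc(F)cc1`

Look first at what stays the same in both reactions. You have an open chain. C8, a methylene end, is double-bonded to C6, and C6 carries a methoxy group. C6 is joined to N4, which bears the negative formal charge, N4 is joined to N5, which bears the positive one, and N5 is triple-bonded to C3. Here is the step, drawn for the 4-fluorophenyl member: `CO[C:6](=[CH2:8])[N-:4][N+:5]#[C:3]c1ccc(F)cc1>>CO[C:6]1=[N:4][N:5]=[C:3](c2ccc(F)cc2)[CH2:8]1`. C3 and C8 are the two ends of the chain, so a ring closes. What does the drawing ask of the bonds? C3-C8 forms, C6-C8 drops to a single bond, N4-C6 rises to a double bond, and C3-N5 goes from triple to double.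

What is changed? Only the group on C3, which is 4-fluorophenyl in one member and 3,5-difluorophenyl in the other, `C=C([N-][N+]#Cc1cc(F)cc(F)c1)OC`. The varied group therefore sits directly on an atom that gains a bond, while the fluorine atoms stand out on the phenyl ring, away from the reacting atoms. Does the added fluorine touch the barrier at all? Does it move the transition state along the path? Does it alter the energy of the whole step?

Take the energies first, and you need the convention: the level is ωB97M-V/def2-TZVP//B3LYP-D3(BJ)/def2-SVP in the gas phase, the energies are given in electronic energy and a barrier is counted from the reactant at its lowest located minimum, unless something else is named. So how high is the barrier in each member? From the 4-fluorophenyl member to the 3,5-difluorophenyl member the barrier in electronic energy above the reactant at its lowest located minimum at ωB97M-V/def2-TZVP//B3LYP-D3(BJ)/def2-SVP in the gas phase goes up by 1.3 kcal/mol, from 11.5 kcal/mol to 12.8 kcal/mol.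

Now go to the transition states. C3 carries the change. The bond to ask about is C3-C8. One word on terms: by bond order is meant the Wiberg bond order in the IAO basis, at B3LYP-D3(BJ)/def2-SVP. Where on the path do the two saddle points stand? The transition state is early in both members. And how long is C3-C8 there, and how far has it come? The two members are about the same in the C3-C8 distance and the share of its change in bond order that C3-C8 has made, all at the transition state.

Where does the step end? You reach the five-membered ring of `COC1=NN=C(c2ccc(F)cc2)C1` in one member and of `COC1=NN=C(c2cc(F)cc(F)c2)C1` in the other. Set the two ends of the path side by side: the reaction energy in electronic energy between the reactant and the product, each at its lowest located minimum at ωB97M-V/def2-TZVP//B3LYP-D3(BJ)/def2-SVP in the gas phase for the 4-fluorophenyl member, -56.0 kcal/mol, and that for the 3,5-difluorophenyl member, -56.4 kcal/mol, are about the same.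

What happens to the pair of barriers when the energies come from the method that built the geometries? The barrier in electronic energy above the reactant at its lowest located minimum at B3LYP-D3(BJ)/def2-SVP in the gas phase for the 4-fluorophenyl member, 14.6 kcal/mol, is lower than that for the 3,5-difluorophenyl member, 15.8 kcal/mol.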